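`CCC(=O)C[S:7]CC.C[C:1](=[O:9])[O:2][OH:5]`

What can be trusted before any calculation is the drawing, so start there. S7 stands between an ethyl group and a methylene, and that methylene carries a ketone carbonyl. In the peracid, O5 bears H5 and is joined to O2, while O2 sits on C1, which also carries the double-bonded O9 and a methyl group. The step as drawn is `CCC(=O)C[S:7]CC.C[C:1](=[O:9])[O:2][OH:5]>>CCC(=O)C[S@:7](CC)=[O:5].C[C:1]([OH:9])=[O:2]`. Four drawn bonds change: S7-O5 and H5-O9 form, while O5-H5 and O5-O2 break.

The step drawn here, read from left to right, is an oxidation of a sulfide or thiophene at sulfur by a peracid. The barrier is computed for the neutral sulfide and the neutral peracid in the gas phase, so it gives no rate, and this step alone does not show how a sulfide compares with its sulfoxide.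

What might these structures alone suggest about the height of the barrier? The forecaster reasoned that the ketone would draw density away from S7. It expected a barrier slightly above that of a plain dialkyl sulfide. The forecaster thought the weak O5-O2 bond and the proton relay to O9 would keep the barrier in check. And the energy of the whole step? The forecaster reasoned that swapping a weak oxygen-oxygen single bond for a strong sulfur-oxygen bond should make the step strongly exothermic. It assumed the move of H5 between two oxygens would be roughly neutral.

Any claim needs a stated convention: unless something else is named, an energy here is an electronic energy at ωB97M-V/def2-TZVP on geometries from B3LYP-D3(BJ)/def2-SVP in the gas phase and a barrier is counted from the separated molecules. How high, then, is the saddle point? The climb comes out as a 17.8 kcal/mol barrier above the separated molecules, in electronic energy at ωB97M-V/def2-TZVP//B3LYP-D3(BJ)/def2-SVP in the gas phase. The blind forecast of 14.0 kcal/mol for the barrier in electronic energy above the separated molecules at ωB97M-V/def2-TZVP//B3LYP-D3(BJ)/def2-SVP in the gas phase was 3.8 kcal/mol too low.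

But is a bare electronic energy the number to quote? Zero-point energy is the vibrational energy that molecules keep even in their lowest vibrational level. With that term, the climb comes to a 17.7 kcal/mol barrier above the separated molecules, in electronic energy with zero-point energy at ωB97M-V/def2-TZVP//B3LYP-D3(BJ)/def2-SVP in the gas phase. Enthalpy gives a 17.8 kcal/mol barrier above the separated molecules, in enthalpy at ωB97M-V/def2-TZVP//B3LYP-D3(BJ)/def2-SVP in the gas phase. What does free energy say? Its harmonic form gives a 29.4 kcal/mol barrier above the separated molecules, in free energy (harmonic, 1 atm) at ωB97M-V/def2-TZVP//B3LYP-D3(BJ)/def2-SVP in the gas phase. Treating the low modes after Grimme gives a 30.6 kcal/mol barrier above the separated molecules, in free energy (low modes after Grimme, 1 atm) at ωB97M-V/def2-TZVP//B3LYP-D3(BJ)/def2-SVP in the gas phase. Does the standard state matter? The harmonic treatment then gives a 27.5 kcal/mol barrier above the separated molecules, in free energy (harmonic, 1 M) at ωB97M-V/def2-TZVP//B3LYP-D3(BJ)/def2-SVP in the gas phase. With Grimme's low modes, the same state gives a 28.7 kcal/mol barrier above the separated molecules, in free energy (low modes after Grimme, 1 M) at ωB97M-V/def2-TZVP//B3LYP-D3(BJ)/def2-SVP in the gas phase.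

One question remains: where does the count begin? The two partners can meet in a complex, and that minimum is a zero of its own. Counted from there, the climb is a 20.0 kcal/mol barrier above the complex of the two partners, in electronic energy at ωB97M-V/def2-TZVP//B3LYP-D3(BJ)/def2-SVP in the gas phase. And at the level of the geometries? Counted from the complex of the two partners the barrier in electronic energy at B3LYP-D3(BJ)/def2-SVP in the gas phase is 5.8 kcal/mol higher than counted from the separated molecules. Keep basis-set superposition in mind: with a double-zeta basis, partners that sit close use each other's basis functions, so the complex and the saddle point both come out a few kcal/mol too low relative to the separated molecules. Back at the complex, harmonic free energy gives a 20.8 kcal/mol barrier above the complex of the two partners, in free energy (harmonic, 1 M) at ωB97M-V/def2-TZVP//B3LYP-D3(BJ)/def2-SVP in the gas phase.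

Where does the step lead? The path has a reaction energy of -44.7 kcal/mol between the minima at the two ends of the path, in electronic energy at B3LYP-D3(BJ)/def2-SVP in the gas phase. It also has a reaction energy of -53.3 kcal/mol between the minima at the two ends of the path, in electronic energy at ωB97M-V/def2-TZVP//B3LYP-D3(BJ)/def2-SVP in the gas phase. The two sides have a reaction energy of -43.9 kcal/mol between the separate, relaxed molecules of the two sides, in electronic energy at ωB97M-V/def2-TZVP//B3LYP-D3(BJ)/def2-SVP in the gas phase. The blind forecast of -49.0 kcal/mol for the reaction energy in electronic energy between the separate, relaxed molecules of the two sides at ωB97M-V/def2-TZVP//B3LYP-D3(BJ)/def2-SVP in the gas phase was 5.1 kcal/mol too low.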